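Take the bonds that have to be made and broken in `Br/[C:1](=[CH:7]/[CH:6]=[CH2:8])[CH:9]=[CH2:2]>>Br[C:1]1=[CH:9][CH2:2][CH2:8][CH:6]=[CH:7]1`: C8-C2 forms, and nothing has to break outright. How many bonds does the step touch, then? Six, and five of those change their order and stay in place.

Read the left side along the chain with me. C2 is joined by a double bond to C9, C9 by a single bond to C1, C1 by a double bond to C7, C7 by a single bond to C6, and C6 by a double bond to C8. That gives you three double bonds in a row, each pair separated by one single bond, with a methylene end at C2 and a methylene end at C8. Where is the bromine? It sits on C1, the third carbon counted from C2, and no bond to bromine changes in this step. Check one thing on the drawing as well: C6 and C9 stand on the same side of the C7-C1 double bond, and the bromine stands across from C6.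

Now the right side. The two ends are joined, so the open chain has become a ring of six carbons, running C1, C9, C2, C8, C6, C7. What happens to the double bonds? C6-C7 rises to a double bond, and C1-C9 rises to a double bond. C8-C6 drops to a single bond, C7-C1 drops to a single bond, and C9-C2 drops to a single bond. Count them: three double bonds on the left, two on the right, and one new single bond closing the ring. You start with one molecule and you end with one molecule, and no atom leaves.

How high is the barrier to this ring closure?

Each number in a solvent rests on single points at the gas-phase geometries, in electronic energy at B3LYP-D3(BJ)/def2-SVP, and is set against the gas phase; the barrier is counted from the minimum at the reactant end of the path; up to 0.5 kcal/mol counts as about the same.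

The calculation finds a barrier of 19.6 kcal/mol in the gas phase.

Acetonitrile lowers the barrier by 0.4 kcal/mol in the conductor-like model and lowers it by 0.9 kcal/mol in SMD: the first counts as about the same as in the gas phase.

Toluene lowers the barrier by 0.2 kcal/mol in the conductor-like model and lowers it by 0.6 kcal/mol in SMD: the first counts as about the same as in the gas phase.

In the conductor-like model the barrier comes out about the same in acetonitrile and in toluene: 0.2 kcal/mol apart.

By charge is meant the IAO charge.

The labelled atoms are the six chain carbons C1, C2, C6, C7, C8 and C9, and the bonds that change at them are these: C8-C2 forms, C6-C7 rises to a double bond, C1-C9 rises to a double bond, C8-C6 drops to a single bond, C7-C1 drops to a single bond, and C9-C2 drops to a single bond.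

The labelled atoms bear about as much charge, whatever its sign, at the transition state as at the reactant end of the path.

Take 100 steps computed alike whose labelled atoms bear about as much charge, signs aside, at the transition state: acetonitrile in the conductor-like model lowers the barrier in 51 of them, leaves it about the same in 33 and raises it in 16; this step is among the 33 with about the same barrier; in SMD acetonitrile lowers this step's barrier.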